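`COC(=O)c1ccc([C@@H:3]2[CH:2]=[CH:1][CH2:8][O:6][S@@:7]2=O)cc1`

C3 carries one hydrogen and a benzene ring whose para position holds a methyl ester, and S7 is its neighbour in the ring: `COC(=O)c1ccc([C@@H:3]2[CH:2]=[CH:1][CH2:8][O:6][S@@:7]2=O)cc1>>COC(=O)c1ccc(/[CH:3]=[CH:2]\[CH:1]=[CH2:8])cc1.O=[S:7]=[O:6]`. As drawn, from left to right, this step is a retro-hetero-Diels-Alder loss of sulfur dioxide from a sultine to a diene.

Notes on the reactant. It is one molecule built on a six-membered ring, which runs C3, C2, C1, C8, O6, S7 and back to C3. S7 has three neighbours as drawn: C3, O6 and a further oxygen outside the ring, doubly bonded to it. C3 and S7 are both drawn with a defined configuration. C2 and C1 carry one hydrogen each and share the one carbon-carbon double bond of the ring. C8 is a methylene carbon between C1 and O6, and O6 has just C8 and S7 as neighbours. The ester and the benzene ring are untouched: none of their bonds is on the list of changes.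

Now the bonds. Two break, C3-S7 and C8-O6, and that opens the ring at two places and gives two molecules. No new connection appears between atoms that were unbonded in the reactant. The rest is a shift of double bonds: C3-C2 rises to a double bond, C1-C8 rises to a double bond, and C2-C1 drops to a single bond. O6-S7 rises to a double bond. So the organic product has a new open four-carbon diene chain, with the benzene ring on C3, a methylene end at C8, and the benzene ring and C1 drawn cis across C3-C2. The sulfur leaves as sulfur dioxide, S7 with two doubly bonded oxygens, O6 being one of them.

Geometries from B3LYP-D3(BJ)/def2-SVP; on them electronic energies in the gas phase, barriers from the reactant at its lowest located minimum. This step's numbers are for its exo transition state. Between B3LYP/def2-SVP and B3LYP-D3(BJ)/def2-SVP this step's barrier moves by -1.8 kcal/mol: from 24.2 kcal/mol to 22.4 kcal/mol. In its class, 78 steps computed alike, the same change comes to -0.6 kcal/mol in the median and to between -2.1 kcal/mol and +0.3 kcal/mol in eight of ten: this step lies inside that span. The barrier at B3LYP/def2-SVP with the class's median added came within 1.5 kcal/mol of the barrier at B3LYP-D3(BJ)/def2-SVP in eight of ten or more of these steps: allow for as much on a next step of the class. Tried on this step: 23.6 kcal/mol expected, 22.4 kcal/mol found at B3LYP-D3(BJ)/def2-SVP: off by 1.2 kcal/mol, inside the allowance. This step's barrier is better taken from ωB97M-V/def2-TZVP, which on the same geometries gives 31.7 kcal/mol.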